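`C[C:6](N)(N)[CH2:9][OH:2]`

Which bonds have to be made and which broken among C6-H2, O2-H2, C6-C9 and C9-O2? Take the reaction as drawn: `C[C:6](N)(N)[CH2:9][OH:2]>>C[CH:6](N)N.[O:2]=[CH2:9]`. In this step, as in every member of its class, a carbon-hydrogen bond forms, a carbon-carbon bond breaks, a hydrogen-oxygen bond breaks and a carbon-oxygen single bond becomes a double bond; the members are steps that start from one molecule, all from two public data sets and recomputed here. In the steps of one class the same bonds change and the same ones share an atom; the members have at most 10 non-hydrogen atoms.

What is the reactant, then? You are looking at an open-chain alcohol. C6 bears a methyl group and two amino groups, and it is joined to the methylene carbon C9. C9 bears the hydroxyl oxygen O2, and O2 bears H2. No atom on either side of the arrow carries a formal charge. Where does H2 end up? O2-H2 breaks and C6-H2 forms, and you can count that C6 stands two bonds away from O2. What gives way at C6? C6-C9 breaks, so the single molecule comes apart into two. And what becomes of O2? C9-O2 rises to a double bond. At the saddle point, C6, C9, O2 and H2 form a ring of four atoms. You finish with two molecules: formaldehyde, built from C9 and O2, and a diamine whose carbon C6 holds both amino groups and the new hydrogen.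

In this class one molecule passes through the saddle point; level, geometries and harmonic frequencies: B3LYP-D3(BJ)/def2-SVP, gas phase; both barriers count from the minimum at the reactant end of the path. The energy that vibrations keep at absolute zero, the zero-point energy, differs between starting point and saddle point: that difference is added to the electronic barrier. This step's barrier goes from 88.2 kcal/mol in electronic energy to 83.1 kcal/mol with zero-point energy: by -5.1 kcal/mol. The class is counted over 191 steps: their median correction is -4.9 kcal/mol, and four in five of them fall between -5.7 kcal/mol and -3.9 kcal/mol; the step told here lies inside that range. On a further step of the class take 4.9 kcal/mol off the electronic barrier and keep a margin of 1.0 kcal/mol: that held in at least four of five counted steps. Applied here the rule yields 83.3 kcal/mol, the calculation 83.1 kcal/mol; that leaves 0.2 kcal/mol, which is inside the margin.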